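`C/[N+:4]([CH2-:3])=[CH:9]/C#N.N#C[C:1]#[CH:7]>>C[N:4]1[CH2:3][CH:7]=[C:1](C#N)[C@H:9]1C#N`

`C/[N+:4]([CH2-:3])=[CH:9]/C#N.FC(F)(F)[C:1]#[CH:7]>>C[N:4]1[CH2:3][CH:7]=[C:1](C(F)(F)F)[C@@H:9]1C#N`

The pair shown is made of two reactions of a single class: from left to right as drawn, a 1,3-dipolar cycloaddition of an azomethine ylide to an alkyne each time.

The cyano member and the trifluoromethyl member differ in one group only, the one on C1 of the alkyne: a cyano group in the cyano member, a trifluoromethyl group in the trifluoromethyl member. That group stands directly on an atom whose bonds change. On the left-hand side of each reaction stand two molecules. One is the same ylide in both: N4 carries a methyl group, is joined to the methylene carbon C3, and is double-bonded to C9, which bears a cyano group; N4 has the positive formal charge and C3 the negative one. The other is the alkyne, with C1 triple-bonded to C7 and a hydrogen on C7. On the right-hand side stands one neutral molecule, with a five-membered ring of N4, C3, C7, C1 and C9. It has two bonds that the left-hand side lacks: C9-C1 forms, and C3-C7 forms. C1-C7 drops to a double bond, and the double bond at N4 has become a single bond to C9. No bond is lost outright. In the ring, the changed group sits on C1, which is bonded to C9 and double-bonded to C7.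

What is compared throughout is the electronic reaction energy at B3LYP-D3(BJ)/def2-SVP; which member has the lower, that is the more negative, reaction energy is said only for differences above 1.0 kcal/mol; a reaction energy is, for both members, the difference between the separate, relaxed molecules of the two sides, left-hand side subtracted from right-hand side; the structures of reactants and products were optimised once, in the gas phase, and both media use them.

The cyano member has a reaction energy of -72.5 kcal/mol in the gas phase, the trifluoromethyl member one of -79.4 kcal/mol: the trifluoromethyl member is lower in reaction energy by 6.9 kcal/mol.

The cyano member's reaction energy in a conductor-like polarizable continuum model of toluene amounts to -70.3 kcal/mol, the trifluoromethyl member's to -76.7 kcal/mol; the difference comes to 6.4 kcal/mol, and the lower value belongs to the trifluoromethyl member.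

The difference, the trifluoromethyl member's reaction energy less the cyano member's, is itself a reaction energy: that of a formal exchange, the trifluoromethyl member's reaction run forwards and the cyano member's run backwards.

Putting the conductor-like model of toluene in place of the gas phase shifts the cyano member's reaction energy by +2.2 kcal/mol and the trifluoromethyl member's by +2.7 kcal/mol; that takes the difference from -6.9 kcal/mol to -6.4 kcal/mol: a change of 0.5 kcal/mol.

For this class the count runs over 545 pairs, which draw on 374 reactions: a reaction energy shifts by 2.3 kcal/mol in the median, a difference by 0.4 kcal/mol (sizes only); eight in ten differences change by 0.8 kcal/mol at most; of 468 pairs with a lower member in the gas phase, that member is still the lower in the conductor-like model of toluene in 462, the other one in none, and the call is too close in 6; this pair is part of that count.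

For a pair of the class that was not counted, take the difference as it stands in the gas phase and use that value in the conductor-like model of toluene: eight pairs out of ten stay within 0.8 kcal/mol; the lower member stays the lower in 462 of 468 pairs that can be ranked; single reaction energies are shifted at least twice as much, 2.3 kcal/mol against 0.4 kcal/mol in the median; the counts compare one setting with the other and give no verdict on the continuum model.

This pair's own difference changes by 0.5 kcal/mol between the two settings, within the rule's 0.8 kcal/mol; and the trifluoromethyl member keeps the lower reaction energy from the gas phase to the conductor-like model of toluene.

How often such an estimate holds was counted on some computed cases of the class; for further cases it may hold less often.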